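One bond to make and one to break in `Clc1ccc(/[CH:1]=[CH:4]\[CH2:8][N:5]=[N+:3]=[N-:7])cc1>>Clc1ccc([C@H:1]([N:7]=[N+:3]=[N-:5])[CH:4]=[CH2:8])cc1`: N7-C1 forms and N5-C8 breaks. The step drawn here, read from left to right, is a [3,3]-sigmatropic shift of an allylic azide (Winstein rearrangement).

What is the starting molecule? It is an azide on an allyl chain. C8 is a methylene carbon carrying N5 of the azide, and C1 and C4 are the two carbons of a double bond, drawn with C8 and the aryl ring cis. C1 bears one hydrogen and a para-chlorophenyl ring; C4 bears one hydrogen.

What changes in the carbon chain? C4-C1 drops to a single bond and C8-C4 rises to a double bond.

How is the azide drawn on each side? The chain of three nitrogens runs N5, N3, N7 in both structures, with N3 in the middle carrying the formal positive charge. In the reactant N7 is the open end with the formal negative charge; in the product that end is N5.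

What is the product? C1 carries four different groups: the aryl ring, one hydrogen, the azide and C4. It is a stereocentre, drawn as one enantiomer. C4 and C8 make up a terminal vinyl group, with C8 as its methylene end.

Each barrier stands above the reactant at its lowest located minimum; every barrier here is an electronic energy at B3LYP-D3(BJ)/def2-SVP; the structures are the gas-phase ones throughout, and a solvent model is laid on them in single-point calculations. This step's barrier is 26.5 kcal/mol in the gas phase and 25.6 kcal/mol in a conductor-like polarizable continuum model of toluene; the shift with the change of medium is -0.9 kcal/mol. Taking the 140 counted steps of the class together, the barrier shifts by a median of -0.9 kcal/mol, in eight of ten steps by -1.4 kcal/mol to -0.4 kcal/mol; this step is one of the counted; it lies within that span. Where a further step of this class comes in, the barrier in the gas phase less 0.9 kcal/mol serves as the estimate of the one in the conductor-like model of toluene, plus or minus 0.5 kcal/mol, the span's greatest distance from the median; the margin tells how well the one medium's barrier can stand in for the other's, nothing on the continuum model's accuracy; the margin of this class is larger than half of its median shift (0.5 kcal/mol against 0.9 kcal/mol): in eight of ten counted steps the barrier shifts the same way, by -1.4 kcal/mol at one end and -0.4 kcal/mol at the other. For the step at hand, 26.5 kcal/mol less 0.9 kcal/mol gives 25.6 kcal/mol, the very value computed in the conductor-like model of toluene, to the tenth; had nothing been taken off, 0.9 kcal/mol would lie between the two.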